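The ring of atoms in which the bonds change has five members, and the reaction as drawn shows where they come from: `CS(=O)(=O)[N:5]=[N+:6]=[N-:4].CC(C)O[CH:7]=[CH2:3]>>CC(C)O[C@H:7]1[N:4]=[N:6][N:5](S(C)(=O)=O)[CH2:3]1`. Three of the five are the nitrogens of the azide `CS(=O)(=O)[N:5]=[N+:6]=[N-:4]`: N5, which carries the methanesulfonyl group, the middle nitrogen N6, and the end nitrogen N4. The other two are the alkene carbons of `[CH2:3]=[CH:7]OC(C)C`: C7, which bears the isopropoxy oxygen and one hydrogen, and C3, the methylene end. On the right-hand side of the arrow, N5 is bonded to C3 and N4 is bonded to C7. Those are the two bonds that form, N5-C3 and N4-C7. C3-C7 drops to a single bond, and N5-N6 drops to a single bond.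

The step drawn here, read from left to right, is a 1,3-dipolar cycloaddition of an azide to an alkene.

A chemist planning this step wants one number for the climb, and that is where the questions start. How high is the saddle point above the two starting molecules? How much does that figure move when the same structures are re-priced at other levels? And what becomes of it once a continuum solvent surrounds the molecules?

For the figures ahead, the level is ωB97M-V/def2-TZVP//B3LYP-D3(BJ)/def2-SVP in the gas phase, the energies are given in electronic energy and a barrier is counted from the separated molecules, unless something else is named. The calculation finds a barrier that comes to 23.4 kcal/mol in electronic energy above the separated molecules at ωB97M-V/def2-TZVP//B3LYP-D3(BJ)/def2-SVP in the gas phase.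

That is one figure for one saddle point, and the same geometries can be re-priced. Side by side, one set of structures, the saddle point and the minima on both sides as optimised at B3LYP-D3(BJ)/def2-SVP, gives a barrier in electronic energy above the separated molecules in the gas phase of 14.6 kcal/mol at B3LYP-D3(BJ)/def2-SVP, 15.1 kcal/mol at PBE0-D3(BJ)/def2-SVP, 19.8 kcal/mol at PBE0-D3(BJ)/def2-TZVP, 21.2 kcal/mol at ωB97X-D/6-311+G(d,p) and 23.4 kcal/mol at ωB97M-V/def2-TZVP. Each of the others can now be set against the level that made the geometries. Beginning with the second entry, going from B3LYP-D3(BJ)/def2-SVP to PBE0-D3(BJ)/def2-SVP//B3LYP-D3(BJ)/def2-SVP, in electronic energy in the gas phase, moves the barrier, counted from the separated molecules, by 0.5 kcal/mol: the two values count as about the same. Next, going from B3LYP-D3(BJ)/def2-SVP to PBE0-D3(BJ)/def2-TZVP//B3LYP-D3(BJ)/def2-SVP, in electronic energy in the gas phase, raises the barrier, counted from the separated molecules, by 5.2 kcal/mol. Then, going from B3LYP-D3(BJ)/def2-SVP to ωB97X-D/6-311+G(d,p)//B3LYP-D3(BJ)/def2-SVP, in electronic energy in the gas phase, raises the barrier, counted from the separated molecules, by 6.6 kcal/mol.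

Last come the surroundings of the molecules. For the first of these, at B3LYP-D3(BJ)/def2-SVP, in electronic energy, a conductor-like polarizable continuum model of toluene in place of the gas phase moves the barrier, counted from the separated molecules, by 0.6 kcal/mol: the two values count as about the same. Next, at B3LYP-D3(BJ)/def2-SVP, in electronic energy, the SMD (solvation model based on density) continuum model of toluene in place of the gas phase moves the barrier, counted from the separated molecules, by 0.9 kcal/mol: the two values count as about the same. In the same way, at B3LYP-D3(BJ)/def2-SVP, in electronic energy, the SMD (solvation model based on density) continuum model of acetonitrile in place of the gas phase moves the barrier, counted from the separated molecules, by 0.8 kcal/mol: the two values count as about the same.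

Where does the step lead? The product `CC(C)O[C@@H:7]1[CH2:3][N:5](S(C)(=O)=O)[N:6]=[N:4]1` is a five-membered ring of C3, C7, N4, N6 and N5, with the methanesulfonyl group on N5 and the isopropoxy group on C7. The step closes with a -16.6 kcal/mol reaction energy in electronic energy between the minima at the two ends of the path at B3LYP-D3(BJ)/def2-SVP in the gas phase. The path ends with a -21.6 kcal/mol reaction energy in electronic energy between the minima at the two ends of the path at ωB97M-V/def2-TZVP//B3LYP-D3(BJ)/def2-SVP in the gas phase.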